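A: In `[CH:6]#[N+:5][S-:1].C1C[C:8](=[O:7])C1>>C1C[C:8]2(C1)[S:1][N:5]=[CH:6][O:7]2`, which bonds between the labelled atoms have to be made and which have to be broken?

B: The step drawn here, read from left to right, is a 1,3-dipolar cycloaddition of a nitrile sulfide to a carbonyl group. Two bonds form: C6-O7 and S1-C8. None breaks outright; C6-N5 drops to a double bond and O7-C8 drops to a single bond. On the left stand two molecules. One is the nitrile sulfide, a chain of three heavy atoms: C6 carries one hydrogen and a triple bond to N5, which bears a formal positive charge, and S1 at the other end bears a formal negative charge. The other is cyclobutanone, a four-membered ring with O7 doubly bonded to the ring carbon C8. On the right stands one neutral molecule with a five-membered ring of S1, N5, C6, O7 and C8. In it C6 carries one hydrogen, and C8 belongs to both rings and carries S1, O7 and two methylene carbons.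

By reaction energy is meant the difference between the separate, relaxed molecules of the two sides; the geometries come from B3LYP-D3(BJ)/def2-SVP and stay the same at both levels; the energies are electronic, in the gas phase. From B3LYP-D3(BJ)/def2-SVP to ωB97M-V/def2-TZVP this step's reaction energy goes from -32.6 kcal/mol to -39.4 kcal/mol: a shift of -6.8 kcal/mol. In this class, with 63 steps counted, the same change of level shifts the reaction energy by -8.3 kcal/mol in the median, by -10.0 kcal/mol to -6.9 kcal/mol in eight of ten; among those counted, this step lies over that span. For a further step in this class, the reaction energy at ωB97M-V/def2-TZVP is estimated as the one at B3LYP-D3(BJ)/def2-SVP less 8.3 kcal/mol, with a margin of 1.7 kcal/mol, that span's farthest reach from its median; what the margin covers is the shift's spread among the counted steps, not the error of either level. This step by the rule: -32.6 kcal/mol less 8.3 kcal/mol comes to -40.9 kcal/mol; the calculation at ωB97M-V/def2-TZVP has -39.4 kcal/mol; the difference, 1.5 kcal/mol, is inside the margin; since the margin is the span's longer side, a step beyond the end nearer the median can still lie inside it.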